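`FC(F)(F)[C:4]#[N+:8][O-:7].CC(=O)O[CH:1]=[C:2](C)C`

Let us start with the bonds. C4-C2 forms and O7-C1 forms; these two new bonds join `FC(F)(F)[C:4]#[N+:8][O-:7]` to `CC(=O)O[CH:1]=[C:2](C)C`. C4 carries the trifluoromethyl group, C2 carries two methyl groups, and C1 carries the acetoxy group. In the drawn product `CC(=O)O[C@@H:1]1[O:7][N:8]=[C:4](C(F)(F)F)[C:2]1(C)C` the triple bond C4-N8 drops to a double bond and the double bond C2-C1 drops to a single bond. At the saddle point the reacting atoms C1, C2, C4, N8 and O7 form a ring of five atoms.

Now we ask the question that sounds simple: how high is the barrier? And which barrier do we mean, once we write a number on the board? We need a convention before anything else: unless something else is named, an energy here is an electronic energy at ωB97M-V/def2-TZVP on geometries from B3LYP-D3(BJ)/def2-SVP in the gas phase, and a barrier is counted from the separated molecules.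

Within that convention the saddle point stands at a barrier of 13.4 kcal/mol in electronic energy above the separated molecules at ωB97M-V/def2-TZVP//B3LYP-D3(BJ)/def2-SVP in the gas phase. What does the zero-point energy do to it? We get a barrier of 14.2 kcal/mol in electronic energy with zero-point energy above the separated molecules at ωB97M-V/def2-TZVP//B3LYP-D3(BJ)/def2-SVP in the gas phase. Next on the ladder, the thermal terms lead to a barrier of 13.6 kcal/mol in enthalpy above the separated molecules at ωB97M-V/def2-TZVP//B3LYP-D3(BJ)/def2-SVP in the gas phase. How does the number look once we ask for a free energy? The calculation finds a barrier of 28.9 kcal/mol in free energy (harmonic, 1 atm) above the separated molecules at ωB97M-V/def2-TZVP//B3LYP-D3(BJ)/def2-SVP in the gas phase. As a shift, going from electronic energy to free energy (harmonic, 1 atm) at B3LYP-D3(BJ)/def2-SVP in the gas phase raises the barrier, counted from the separated molecules, by 15.6 kcal/mol.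

The soft vibrations can be handled in another way, and then we have a barrier of 28.8 kcal/mol in free energy (low modes after Grimme, 1 atm) above the separated molecules at ωB97M-V/def2-TZVP//B3LYP-D3(BJ)/def2-SVP in the gas phase.

Then the standard state. The standard state of a free energy for dissolved species is the reference concentration of one mole per litre that we assign to every species, in place of the reference pressure used for a gas. With the harmonic treatment this reference leads to a barrier of 27.1 kcal/mol in free energy (harmonic, 1 M) above the separated molecules at ωB97M-V/def2-TZVP//B3LYP-D3(BJ)/def2-SVP in the gas phase. With the other treatment of the soft vibrations we write down a barrier of 26.9 kcal/mol in free energy (low modes after Grimme, 1 M) above the separated molecules at ωB97M-V/def2-TZVP//B3LYP-D3(BJ)/def2-SVP in the gas phase.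

All of these describe one saddle point. Now we keep the kind of energy fixed and change the level of theory instead. What does each level make of the very same geometries? Side by side, with the saddle point and the minima on both sides kept as optimised at B3LYP-D3(BJ)/def2-SVP, the barrier in electronic energy above the separated molecules in the gas phase comes to 7.6 kcal/mol at B3LYP-D3(BJ)/def2-SVP, 6.0 kcal/mol at B3LYP-D3(BJ)/6-31G(d), 12.5 kcal/mol at M06-2X/6-311+G(d,p), 11.9 kcal/mol at ωB97X-D/def2-SVP and 13.4 kcal/mol at ωB97M-V/def2-TZVP.

We can also write these as shifts against the level that produced the geometries. For the other basis set with the same functional, set against B3LYP-D3(BJ)/def2-SVP, B3LYP-D3(BJ)/6-31G(d)//B3LYP-D3(BJ)/def2-SVP lowers the barrier, counted from the separated molecules, by 1.6 kcal/mol, both in electronic energy in the gas phase. Changing the functional, set against B3LYP-D3(BJ)/def2-SVP, ωB97X-D/def2-SVP//B3LYP-D3(BJ)/def2-SVP raises the barrier, counted from the separated molecules, by 4.3 kcal/mol, both in electronic energy in the gas phase. And for the remaining one, set against B3LYP-D3(BJ)/def2-SVP, M06-2X/6-311+G(d,p)//B3LYP-D3(BJ)/def2-SVP raises the barrier, counted from the separated molecules, by 4.9 kcal/mol, both in electronic energy in the gas phase.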